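Given the step `N#Cc1cccc([C:2]2=[CH:5][CH2:7][S:4][CH:9]=[CH:3]2)c1>>N#Cc1cccc(/[C:2]([CH:5]=[CH2:7])=[CH:3]/[CH:9]=[S:4])c1`, which bond breaks, how high is the barrier and where on the path does the transition state lie?

The cyanophenyl group sits on C2, an alkene carbon of the ring, and C2 is doubly bonded to C5. Next to C5 stands C7, a saturated methylene carbon, which is bonded to the sulfur S4. On its other side S4 is bonded to C9, and C9 is doubly bonded to C3, which is bonded to C2. The ring as drawn has six members, one of them sulfur. In the right-hand structure the chain is open: C7 is a methylene end on C5, C2 bears the cyanophenyl group and S4 is the terminal atom on C9. Setting the two sides against each other, S4-C7 breaks. S4-C9 rises to a double bond, C7-C5 rises to a double bond and C2-C3 rises to a double bond. C5-C2 drops to a single bond and C3-C9 drops to a single bond.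

The step drawn here, read from left to right, is a six-electron ring opening of a 2H-thiopyran, in which the bond from sulfur to the saturated ring carbon breaks, to an open-chain thiocarbonyl compound with a cis middle double bond.

The forecaster reasoned that nothing else formed or broke, so the step should run through one transition state in one stage. The forecaster argued that a carbon-sulfur double bond would be a poor one, so the open compound should lie well above the ring. The forecaster concluded that the opening should be endothermic, and that the transition state should be late, with the carbon-sulfur bond largely broken. The forecaster inferred a figure for the barrier from that endothermic opening and from a fairly weak carbon-sulfur single bond.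

Here the level is B3LYP-D3(BJ)/def2-SVP in the gas phase, energies are told in electronic energy and a barrier is measured from the minimum at the reactant end of the path, save where something else is named. The bond orders are of Wiberg's kind, in the IAO basis and the charges are IAO charges.

How many stages does the path have? The blind forecast that the path would run in one stage holds: the path has a single stage.

The bond to watch on the climb is S4-C7: once 51% of the stretch of the path in which the bonds change lies behind, the electronic energy at B3LYP-D3(BJ)/def2-SVP in the gas phase has come to 22.4 kcal/mol above the minimum at the reactant end of the path; S4-C7 measures 2.46 Å (bond order 0.47).

Where does the transition state lie? 68% of the stretch of the path in which the bonds change lies before the transition state.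

How far has S4-C7 come at that point? The blind forecast that the transition state would be late holds: early or late is judged here by the bond order: the breaking bond has come 77% of its way at the transition state (early under 40%, late over 60%), which makes it late; the place on the way, in per cent of the stretch, is a second measure.

How high is the climb to it? The calculation arrives at a barrier of 31.2 kcal/mol above the minimum at the reactant end of the path, in electronic energy at ωB97M-V/def2-TZVP//B3LYP-D3(BJ)/def2-SVP in the gas phase. Beside it stands a barrier of 23.2 kcal/mol above the minimum at the reactant end of the path, in electronic energy at B3LYP-D3(BJ)/def2-SVP in the gas phase. The blind forecast of 32.0 kcal/mol for the barrier in electronic energy above the minimum at the reactant end of the path at B3LYP-D3(BJ)/def2-SVP in the gas phase was 8.8 kcal/mol too high.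

Then S4-C7 is the bond to read again: once 100% of the stretch of the path in which the bonds change lies behind, the electronic energy at B3LYP-D3(BJ)/def2-SVP in the gas phase has come to 22.5 kcal/mol above the minimum at the reactant end of the path; S4-C7 measures 2.92 Å (bond order 0.12). For the whole step the calculation finds a reaction energy that comes to 21.6 kcal/mol between the minima at the two ends of the path, in electronic energy at B3LYP-D3(BJ)/def2-SVP in the gas phase.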